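`CC[C@@]1(C(=O)OC)C[C@@H:8]2[CH:7]=[CH:9][C@H:4]1[N:1]=[N:5]2`

What does swapping an ethyl group for a hydroxymethyl group on the carbon beside C4 do to the loss of nitrogen from this bicycle?

I start by drawing the ethyl member with its labels: `CC[C@@]1(C(=O)OC)C[C@@H:8]2[CH:7]=[CH:9][C@H:4]1[N:1]=[N:5]2>>CC[C@@]1(C(=O)OC)C[CH:8]=[CH:7][CH:9]=[CH:4]1.[N:5]#[N:1]`. The hydroxymethyl partner is `COC(=O)[C@@]1(CO)C[C@H:8]2[CH:7]=[CH:9][C@@H:4]1[N:1]=[N:5]2`. I read the skeleton. C8 and C4 are the bridgeheads. Three bridges tie them: N5 and N1 joined by a double bond, C7 and C9 joined by a double bond, and a methylene linked to a quaternary carbon. That quaternary carbon carries the ester group and the varied group. It is bonded to C4.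

Now the bond changes. Two bonds break: C8-N5 and N1-C4. The two nitrogens leave as one molecule, and N1-N5 rises to a triple bond. C8-C7 rises to a double bond. C4-C9 rises to a double bond. C9-C7 drops to a single bond. The carbon ring left behind has six atoms and holds a diene.

Where does the change sit? The carbon bearing the varied group gains and loses no bond of its own. It stands next to C4, an atom that loses a bond, and the methylene separates it from C8. I have three open questions. Does the barrier change? Does N1-C4 respond at the transition state? Does C8-N5, at the other bridgehead, respond too?

The barrier comes now, and I fix my terms for it. Unless something else is named, an energy here is an electronic energy at ωB97M-V/def2-TZVP on geometries from B3LYP-D3(BJ)/def2-SVP in the gas phase, and a barrier is counted from the reactant at its lowest located minimum. In the calculation, going from the ethyl member to the hydroxymethyl member raises the barrier in electronic energy above the reactant at its lowest located minimum at ωB97M-V/def2-TZVP//B3LYP-D3(BJ)/def2-SVP in the gas phase by 1.2 kcal/mol, from 10.5 kcal/mol to 11.7 kcal/mol.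

I turn to the two saddle points. The bond orders are of Wiberg's kind, in the IAO basis, at B3LYP-D3(BJ)/def2-SVP. The group stands beside C4, and I take N1-C4 now. In the optimised structures, N1-C4 at the transition state of the ethyl member, 1.82 Å, is shorter than that bond at the transition state of the hydroxymethyl member, 1.86 Å.

Next I go to the other bridgehead, and to how evenly the two bonds go. The two members are about the same in the C8-N5 distance, the mean share of their change in bond order that the two breaking bonds have made and the synchronicity, all at the transition state.

I stay inside the ethyl member and set its two breaking bonds side by side. C8-N5 at the transition state of the ethyl member, 1.83 Å, and N1-C4, 1.82 Å, are about the same, and C8-N5 and N1-C4 are about equally far along at the transition state of the ethyl member.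

I do the same for the hydroxymethyl member. N1-C4 at the transition state of the hydroxymethyl member, 1.86 Å, is longer than C8-N5, 1.82 Å, and N1-C4 and C8-N5 are about equally far along at the transition state of the hydroxymethyl member.

How far along the path do these saddle points stand? Computed for the pair, the transition state is early in both members.

Where does the step end? I compare the diene plus nitrogen with the bicycle. Here the reaction energy in electronic energy between the separate, relaxed molecules of the two sides at ωB97M-V/def2-TZVP//B3LYP-D3(BJ)/def2-SVP in the gas phase for the ethyl member, -36.9 kcal/mol, and that for the hydroxymethyl member, -37.9 kcal/mol, are about the same.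

I still have a second pair of barriers to read. The barrier in electronic energy above the reactant at its lowest located minimum at B3LYP-D3(BJ)/def2-SVP in the gas phase for the ethyl member, 7.1 kcal/mol, is lower than that for the hydroxymethyl member, 8.2 kcal/mol.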